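What the forecaster had in hand was the drawing of one step, the bonds that change in it and the question asked; it saw no number of the calculation. The drawing is this: `C[C:1]([O:9][c:5]1c(/C=N/NC(=O)c2cccnc2)cc[c:2]([cH:4]1)N(CC)CC)(C)[CH:7]=[CH2:3]>>C(N([C:2]1=CC=C(/C=N/NC(=O)c2cnccc2)[C:5]([C@@H:4]1[CH2:3][CH:7]=[C:1](C)C)=[O:9])CC)C`. The change drawn is a Claisen rearrangement of an allyl aryl ether. In the reactant, O9 joins the ring carbon C5 to C1, and C1 carries two methyl groups and the vinyl group made up of C7 and C3. The ring carbon C4 stands between C5 and C2, and C2 bears the diethylamino group. The hydrazone chain sits on the other ring neighbour of C5. One bond forms, C3-C4, and one breaks, C1-O9. In the product, O9 is a carbonyl oxygen on C5, C4 bears a hydrogen and the chain, C3-C7 has dropped to a single bond, and a double bond joins C7 to C1.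

The forecaster judged the step costly because the ring would end up as a cyclohexadienone. The forecaster reasoned that the tertiary allylic carbon C1 would weaken the carbon-oxygen bond and would stabilise a positive, allyl-cation-like charge on the migrating fragment. The forecaster argued that the diethylamino group would push electron density onto C4 and would make C4 more nucleophilic toward C3. The hydrazone was thought to help stabilise the phenoxide-like oxygen slightly. These features should bring the barrier below that of the parent allyl aryl ether.

The forecaster pictured an asynchronous saddle point, with the breaking bond further along than the forming one. The forecaster concluded that the tertiary centre would stretch C1-O9 beyond its length in the unsubstituted case. The forecaster reasoned that C3-C4 would be long at the saddle point, because the electron-rich ring would need only weak bonding there.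

The coordinates and energies stem from OrbMol v2, a neural network potential. From here on, values are gas-phase electronic energy, measured from the minimum on the reactant side, save where noted. The step shows a reaction energy that comes to 5.4 kcal/mol from start to end of the path. The saddle point carries a 32.3 kcal/mol barrier, and the blind forecast of 30.0 kcal/mol for the barrier ended up 2.3 kcal/mol too low. The barrier rests on one starting conformer.

Next comes the structure of that saddle point. The bond orders are Wiberg values, from GFN2-xTB. Around the ring, the computation gives C5-C4 with a bond order of 1.20 in the transition state, C4-C2 with a bond order of 1.22 and O9-C5 with a bond order of 1.44. On the chain through C1, C7 and C3, the same structure has C7-C1 with a bond order of 1.39 and C3-C7 with a bond order of 1.50. The two bonds drawn as changing appear with C1-O9 with a bond order of 0.26 and C3-C4 with a bond order of 0.32.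

Now the distances. The reactant has C1-O9 measuring 1.46 Å in the path's first minimum. The computed saddle point has C1-O9 at 2.14 Å at the saddle. The forecast of 2.25 Å for C1-O9 ended up 0.11 Å too long. The product has C3-C4 of length 1.57 Å at the product end of the path. The saddle point shows C3-C4 of length 2.21 Å at the transition state. For the forming bond, the guess of 2.45 Å for C3-C4 proved 0.24 Å too long. The potential stands in for ωB97M-V/def2-TZVPD. The energy of the saddle point was lowered by three tenths of a kcal/mol, to match DFT on steps of this kind.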